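`C[C:6](=[O:7])[N:3](C(F)(F)F)[Si:2](C)(C)C>>C/[C:6]([O:7][Si:2](C)(C)C)=[N:3]\C(F)(F)F`

`CCC[N:3]([C:6](C)=[O:7])[Si:2](C)(C)C>>CCC/[N:3]=[C:6](\C)[O:7][Si:2](C)(C)C`

The pair shown is made of two reactions of a single class: from left to right as drawn, a 1,3-shift of a silyl group from nitrogen to oxygen each time.

The single change between the two structures is the group on N3: the trifluoromethyl member carries a trifluoromethyl group there, the propyl member a propyl group. On the left-hand side of each reaction stands one molecule in which N3 has three neighbours: the carbon of that group, the silicon atom Si2 with its three methyl groups, and the carbonyl carbon C6, which also bears a methyl group and the doubly bonded oxygen O7. The right-hand side again holds one molecule, built from the same atoms. In both members the bond changes are the same. The right-hand side has a bond that the left-hand side lacks, Si2-O7, and Si2-N3 is gone; N3-C6 rises to a double bond and C6-O7 drops to a single bond. The changed group is attached to N3 on both sides, and N3 is itself an atom whose bonds change. On the left-hand side the group is separated from Si2 and from C6 by N3 alone; on the right-hand side N3 separates it from C6, with O7 and Si2 further off.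

The structures of reactants and products were optimised once, in the gas phase, and both media use them; reaction energies are ranked with their signs, the more negative being the lower, and not ranked at 1.0 kcal/mol or less apart; what is compared throughout is the electronic reaction energy at B3LYP-D3(BJ)/def2-SVP; both reaction energies are defined alike: the difference between the reactant and the product, each at its lowest located minimum, with the left-hand side subtracted.

The reaction energies in the gas phase are -1.5 kcal/mol (the trifluoromethyl member) and 4.5 kcal/mol (the propyl member); the trifluoromethyl member's reaction energy is the lower of the two, by 6.0 kcal/mol.

The trifluoromethyl member has a reaction energy of -1.6 kcal/mol in a conductor-like polarizable continuum model of acetonitrile, the propyl member one of 6.8 kcal/mol; the trifluoromethyl member's reaction energy is the lower of the two, by 8.4 kcal/mol.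

The difference, the propyl member's reaction energy less the trifluoromethyl member's, is itself a reaction energy: that of a formal exchange, the propyl member's reaction run forwards and the trifluoromethyl member's run backwards.

The shifts from the gas phase to the conductor-like model of acetonitrile are -0.1 kcal/mol (the trifluoromethyl member) and +2.3 kcal/mol (the propyl member); with its sign, the difference is +6.0 kcal/mol before and +8.4 kcal/mol after the change, 2.4 kcal/mol apart.

For this class the count runs over 216 pairs, which draw on 160 reactions: 0.4 kcal/mol is the median size of a difference's change, 2.0 kcal/mol that of a reaction energy's shift; in eight pairs out of ten the change is 0.6 kcal/mol or less; a lower member can be named in the gas phase in 95 pairs: in the conductor-like model of acetonitrile the same member is lower in 68, the other in none, and the call is too close in 27; this pair is part of that count.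

In the case of one more pair from this class, the difference in the conductor-like model of acetonitrile can be put equal to the one in the gas phase, a rule that is off by 0.6 kcal/mol or less eight times out of ten; in 68 of the 95 ranked pairs the lower member stays the same; one reaction energy alone shifts by 2.0 kcal/mol in the median, at least double the 0.4 kcal/mol of a difference; the 0.6 kcal/mol reflects how the differences scatter, not how accurate the continuum model is.

Carried over unchanged, this pair's difference would be off by 2.4 kcal/mol, outside the 0.6 kcal/mol allowed; the ranking is the same both times: the trifluoromethyl member lies lower in the gas phase and in the conductor-like model of acetonitrile.

How often such an estimate holds was counted on some computed cases of the class; for further cases it may hold less often.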